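Look at the reaction as drawn, `c1ccc([C:3]([CH:5]=[C:10]=[O:7])=[O:9])cc1.CO[C:6]#[CH:1]>>CO[c:6]1[o:9][c:3](-c2ccccc2)[cH:5][c:10](=[O:7])[cH:1]1`, and begin with the groups on or next to the reacting atoms: a phenyl group on C3, a methoxy group on C6, and one hydrogen each on C5 and C1. The step drawn here, read from left to right, is a [4+2] cycloaddition of an alpha-oxoketene with an alkyne to a 4H-pyran-4-one. What stands on the left? One molecule is `c1ccc([C:3]([CH:5]=[C:10]=[O:7])=[O:9])cc1`, the alpha-oxoketene. You can read it as a chain: C3 is a ketone carbon, double-bonded to O9, and a single bond joins it to C5. C5 is double-bonded to C10, and C10 is double-bonded to O7, which gives C10 two double bonds. The other molecule is `CO[C:6]#[CH:1]`, the alkyne, whose triple bond lies between C6 and C1. What stands on the right? You find one molecule, `CO[c:6]1[o:9][c:3](-c2ccccc2)[cH:5][c:10](=[O:7])[cH:1]1`, the product. Which bonds are new? O9-C6 forms, and C10-C1 forms. Is any bond gone altogether? None is: two bonds form and none breaks. The product holds a six-membered ring with one oxygen in it. Its atoms, in order, are O9, C3, C5, C10, C1 and C6. What has happened to the old bonds? Write the product with localised bonds and you see it: O9-C3 drops to a single bond, C5-C10 drops to a single bond, and C3-C5 rises to a double bond. C6-C1 is a triple bond on the left and a double bond on the right. O9 is now a ring oxygen, and C6 carries two oxygens, O9 and the methoxy oxygen. By reaction energy is meant the difference between the separate, relaxed molecules of the two sides; the geometries come from B3LYP-D3(BJ)/def2-SVP and stay the same at both levels; electronic energies in the gas phase are used throughout. The reaction energy of this step is -75.8 kcal/mol at B3LYP-D3(BJ)/def2-SVP, -70.8 kcal/mol at ωB97M-V/def2-TZVP: the reaction energy shifts by +5.0 kcal/mol. For this class (277 counted steps), the same change of level shifts the reaction energy by +6.0 kcal/mol in the median, by +4.5 kcal/mol to +7.2 kcal/mol in eight of ten; among those counted, this step lies inside that span. For a further step in this class, add 6.0 kcal/mol to the value at B3LYP-D3(BJ)/def2-SVP, and the result estimates its reaction energy at ωB97M-V/def2-TZVP, allowing 1.5 kcal/mol (how far the span above reaches from its median); what the margin covers is the shift's spread among the counted steps, not the error of either level. This step by the rule: -75.8 kcal/mol plus 6.0 kcal/mol comes to -69.8 kcal/mol; the value computed at ωB97M-V/def2-TZVP is -70.8 kcal/mol, 1.0 kcal/mol away, inside the margin.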